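On the left of `O=C(c1ccco1)[C@H]1C[C@@H:1]2[N:7]=[N:3][C@H:9]1[CH:8]=[N:4]2>>O=C(c1ccco1)[C@H]1C[CH:1]=[N:4][CH:8]=[CH:9]1.[N:3]#[N:7]` the group to look at is a furan ring joined through a ketone to a ring carbon, and that ring carbon is bonded directly to C9. Its neighbour in the ring is a methylene, and the methylene is bonded to C1. C1 and C9 are the two bridgeheads of a cage, and each carries one hydrogen. Three bridges of two atoms run between them. One is the methylene with the ketone-bearing carbon. One is the azo unit, N7 on C1 and N3 on C9, joined by a double bond. The third is the imine unit, C8 on C9 and N4 on C1, also joined by a double bond. Any two of these bridges, with the bridgeheads, make a six-membered ring.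

Read this way, the azo bridge is a molecule of nitrogen held to the cage by two single bonds, C9-N3 and N7-C1. On the right of the arrow both bonds are gone, and the two nitrogens stand alone as a triple-bonded molecule. What remains is one six-membered ring with a single nitrogen in it, N4. C9-C8 rises to a double bond, C1-N4 rises to a double bond, and N4-C8 drops to a single bond. The carbon-nitrogen double bond has therefore moved to the other side of N4, and C8 now has its double bond to carbon. The furan and the ketone appear nowhere in the list of changes. The ketone-bearing carbon keeps its hydrogen and now stands between the ketone and the new carbon-carbon double bond.

How high is the barrier to losing nitrogen from this cage?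

Each number in a solvent rests on single points at the gas-phase geometries, in electronic energy at B3LYP-D3(BJ)/def2-SVP, and is set against the gas phase; the barrier is counted from the minimum at the reactant end of the path; up to 0.5 kcal/mol counts as about the same. For that loss the calculation gives a barrier of 7.4 kcal/mol in the gas phase. In acetonitrile the conductor-like model raises the barrier by 1.8 kcal/mol and SMD raises it by 2.4 kcal/mol. In toluene the conductor-like model raises the barrier by 1.0 kcal/mol and SMD raises it by 1.1 kcal/mol. Acetonitrile leaves the barrier 0.8 kcal/mol above where toluene leaves it, both in the conductor-like model. By charge is meant the IAO charge. The labelled atoms are the bridgeheads C1 and C9, the azo nitrogens N3 and N7, and C8 and N4 of the imine unit; at them C9-N3 and N7-C1 break, C9-C8 and C1-N4 rise to double bonds, N4-C8 drops to a single bond, and N3-N7 becomes the triple bond of the nitrogen molecule. Signs aside, the labelled atoms bear about as much charge at the transition state as at the reactant end of the path. In every 100 steps computed alike whose labelled atoms bear about as much charge, signs aside, at the transition state, acetonitrile in the conductor-like model lowers the barrier in 51, raises it in 16 and leaves it about the same in 33: this step belongs to the 16 with the higher barrier; in SMD acetonitrile raises this step's barrier.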